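`N#CC[C:2]#[N+:9][S-:4].CO/[CH:3]=[CH:1]/C=O`

Which bonds have to be made, and which change, at C1, C2, C3, S4 and N9 in the step `N#CC[C:2]#[N+:9][S-:4].CO/[CH:3]=[CH:1]/C=O>>CO[C@@H:3]1[S:4][N:9]=[C:2](CC#N)[C@H:1]1C=O`, and what stands on each of its two sides?

The step drawn here, read from left to right, is a 1,3-dipolar cycloaddition of a nitrile sulfide to an alkene.

Two bonds have to be made, C2-C1 and S4-C3, and no pair of atoms bonded on the left is left without a bond on the right. C1-C3, the double bond of the alkene, drops to a single bond. C2-N9 is drawn as a triple bond on the left and as a double bond on the right.

The left side holds two molecules. One is the nitrile sulfide `N#CC[C:2]#[N+:9][S-:4]`, in which N9 bears a formal positive charge and S4 a formal negative charge, and whose C2 carries a cyanomethyl group. The other is the alkene `CO/[CH:3]=[CH:1]/C=O`, in which C3 carries a methoxy group and C1 a formyl group, these two groups being drawn trans across the double bond.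

The right side holds one molecule, `CO[C@@H:3]1[S:4][N:9]=[C:2](CC#N)[C@H:1]1C=O`, which bears no formal charges. Its five-membered ring consists of C1, C2, N9, S4 and C3. C1 and C3 are stereocentres of this product, each drawn with a defined configuration.

Energies, geometries and harmonic frequencies alike come from B3LYP-D3(BJ)/def2-SVP, gas phase; both reaction energies are taken between the separate, relaxed molecules of the two sides, the reactant side's energy being taken off the product side's; throughout this class two molecules become one.

This step's reaction energy is -40.5 kcal/mol in electronic energy and -37.9 kcal/mol with zero-point energy: a correction of +2.6 kcal/mol.

Every vibration keeps some energy even at absolute zero, its zero-point energy; one molecule made from two has more vibrations than the two had together.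

Over 22,029 computed steps of every class in which two molecules become one (up to 28 non-hydrogen atoms), the median correction is +4.5 kcal/mol, four in five from +3.4 kcal/mol to +5.6 kcal/mol; where no class is known, add 4.5 kcal/mol to the electronic reaction energy and keep a margin of 1.1 kcal/mol. That margin comes from the classes counted, most of them cycloadditions, and holds less often outside them.

The 792 steps counted for this class have their median correction at +3.8 kcal/mol, and four in five of the corrections lie between +3.3 kcal/mol and +4.6 kcal/mol; this step's own correction lies under that range.

The finer rule puts the reaction energy with zero-point energy of a further step of the class at its electronic reaction energy plus 3.8 kcal/mol, margin 0.8 kcal/mol, that range's farthest reach from its median; a margin here is on the correction alone, not on the reaction energy's own accuracy.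

Worked on this step, the rule by the count of molecules gives -36.0 kcal/mol; computed: -37.9 kcal/mol; 1.9 kcal/mol apart, outside the count's margin of 1.1 kcal/mol.

The class's rule on this step: -40.5 kcal/mol plus 3.8 kcal/mol gives -36.7 kcal/mol, 1.2 kcal/mol from the computed -37.9 kcal/mol, outside the class's margin of 0.8 kcal/mol; of the two the class's rule lands nearer. With the geometries unchanged, a better level, ωB97M-V/def2-TZVP, gives this step an electronic reaction energy of -49.6 kcal/mol.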